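`C[C:5]#[N+:2][N-:6][C:8](c1ccc(Br)cc1)=[CH2:7]`

Let us read the drawing slowly. C5 carries a methyl group and stands at one end of a triple bond to N2. N2 bears a formal positive charge, and its neighbour N6 bears a formal negative charge. N6 is bonded to C8, and C8 carries a bromophenyl ring, with the bromine para to C8, and a double bond to the methylene end C7. So we have a chain of five atoms, C5, N2, N6, C8 and C7, with a methyl group at one end and a bromophenyl ring next to the other.

On the board the reaction is `C[C:5]#[N+:2][N-:6][C:8](c1ccc(Br)cc1)=[CH2:7]>>C[C:5]1=[N:2][N:6]=[C:8](c2ccc(Br)cc2)[CH2:7]1`. As drawn, from left to right, this step is a 1,5-electrocyclisation of an N-vinyl nitrile imine.

Now we compare the two sides. The bond that forms is C5-C7, between the two ends of the chain. The formal charges on N2 and N6 are gone in the product as drawn. The product holds a five-membered ring. Around that ring the drawing asks for further changes: C8-C7 drops to a single bond, N6-C8 rises to a double bond, and C5-N2 goes from a triple bond to a double bond. N6-N2 is drawn as a single bond on both sides. The methyl group stays on C5, and the bromophenyl ring stays on C8.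

What the drawing leaves open we put to the calculation, and two conventions go on the board for that. Unless something else is named, an energy here is an electronic energy at B3LYP-D3(BJ)/def2-SVP in the gas phase, and a barrier is counted from the minimum at the reactant end of the path. By bond order is meant the Wiberg bond order in the IAO basis, by charge the IAO charge.

Where on the path does the transition state lie? The transition state comes at 28% of the stretch of the path in which the bonds change.

We turn to the new bond, C5-C7. At 28% of the stretch of the path in which the bonds change the electronic energy at B3LYP-D3(BJ)/def2-SVP in the gas phase is 17.1 kcal/mol above the minimum at the reactant end of the path, with C5-C7 at 2.41 Å (bond order 0.31).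

How high is the barrier for this step? The calculation gives a barrier in electronic energy above the minimum at the reactant end of the path at B3LYP-D3(BJ)/def2-SVP in the gas phase that comes to 17.1 kcal/mol. Beside it stands a barrier in electronic energy above the minimum at the reactant end of the path at ωB97M-V/def2-TZVP//B3LYP-D3(BJ)/def2-SVP in the gas phase that comes to 14.1 kcal/mol.

How far has the bond change come at the transition state? Judged by how far the bond change has come at the transition state, 25% (under 40% early, over 60% late), the transition state is early; the per cent of the stretch says where it lies on the way, which is another measure.

The path runs in one stage.

We look once again at C5-C7. At 98% of the stretch of the path in which the bonds change the electronic energy at B3LYP-D3(BJ)/def2-SVP in the gas phase is 26.1 kcal/mol below the minimum at the reactant end of the path, with C5-C7 at 1.66 Å (bond order 0.96).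

The point at 98% of that stretch is not the path's end: its energy stands 15.2 kcal/mol above the minimum at the product end of the path. The step comes with a reaction energy of -41.3 kcal/mol in electronic energy between the minima at the two ends of the path at B3LYP-D3(BJ)/def2-SVP in the gas phase. With the geometries unchanged, a better level, ωB97M-V/def2-TZVP, gives this step a reaction energy of -51.7 kcal/mol.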